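Of the bonds that have to be made and broken in `CO[C:1]1=[N:2][C@H:5](OC(F)(F)F)[CH2:9]1>>CO[C:1](/[N:2]=[CH:5]\OC(F)(F)F)=[CH2:9]`, C9-C5 breaks and no bond between a new pair of atoms forms. As drawn, from left to right, this step is a four-electron ring opening of a 1-azetine. The reactant, `CO[C:1]1=[N:2][C@H:5](OC(F)(F)F)[CH2:9]1`, is a four-membered ring of three carbon atoms and one nitrogen atom, with one double bond in the ring. The ring runs C1, N2, C5, C9 and back to C1. C1 is the carbon of the double bond to N2, and it carries a methoxy group. N2 bears no substituent beyond its two ring neighbours. C5 carries one hydrogen and a trifluoromethoxy group, and it is the one stereocentre of the molecule. C9 is a methylene group bonded to both C1 and C5. One bond is cut: C9-C5 breaks, and the ring opens between the methylene carbon and the carbon bearing the trifluoromethoxy group. Three other bonds remain as links between the same atoms and change in order: C1-N2 drops to a single bond, C9-C1 rises to a double bond and N2-C5 rises to a double bond. No group passes from one atom to another. The product, `[CH2:9]=[C:1](/[N:2]=[CH:5]\OC(F)(F)F)OC`, is an open chain with no stereocentre: C9 is now a methylene end, doubly bonded to C1, and C5 is a doubly bonded carbon bearing hydrogen and the trifluoromethoxy group, drawn with its oxygen cis to C1 across N2-C5. Both barriers count from the reactant at its lowest located minimum, at B3LYP-D3(BJ)/def2-SVP in the gas phase, with geometries and harmonic frequencies of that level; in this class one molecule passes through the saddle point. Added here is the change in zero-point energy, the energy that a molecule's vibrations keep even at absolute zero. This reaction's barrier: 43.1 kcal/mol in electronic energy, 40.9 kcal/mol with zero-point energy; the correction is -2.2 kcal/mol. In the 329 reactions counted for this class the median correction is -1.8 kcal/mol, four in five from -2.1 kcal/mol to -1.5 kcal/mol. Taking 1.8 kcal/mol off the electronic barrier of each of these reactions gave the one with zero-point energy to within 0.3 kcal/mol in at least four cases in five: the margin to keep. What the median correction gives here, 41.3 kcal/mol, misses the computed 40.9 kcal/mol by 0.4 kcal/mol: outside the margin.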